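`C[C:9](=[O:7])[C:2](C1OCCO1)=[C:3]=[O:1].[CH:8]#[CH:4]`

Student: What does swapping the propyl group on C2 for a 1,3-dioxolan-2-yl group do to the barrier of this ring closure with ethyne?

Tutor: Let us begin with the drawing, and keep the reacting atoms in view. The 1,3-dioxolan-2-yl member runs as `C[C:9](=[O:7])[C:2](C1OCCO1)=[C:3]=[O:1].[CH:8]#[CH:4]>>C[c:9]1[o:7][cH:8][cH:4][c:3](=[O:1])[c:2]1C1OCCO1`. The propyl member has `CCC[C:2](=[C:3]=[O:1])[C:9](C)=[O:7]` as the partner of ethyne, and its atoms carry the same labels. In both members, C8 and C4 are the two ends of the triple bond, O7 is the oxygen on C9, and C3 carries O1. Two bonds form: O7-C8 and C3-C4. The product `Cc1occc(=O)c1C1OCCO1` has a six-membered ring.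

Now find the change. The varied group sits on C2, and C2 is the end of neither new bond. It stands next to C3, an atom that gains a bond, while O7 lies two bonds away from C2. Neither group makes or breaks a bond of its own. That leaves us with some open questions. What happens to the barrier? What happens at C3-C4, the new bond beside the varied group? What happens at O7-C8, the new bond away from it? Where does each step end?

Take the barrier to begin with. A word on the convention: barriers are counted from the separated molecules; unless something else is named they are given in electronic energy, in the gas phase, at ωB97M-V/def2-TZVP//B3LYP-D3(BJ)/def2-SVP. In the calculation, going from the propyl member to the 1,3-dioxolan-2-yl member lowers the barrier in electronic energy above the separated molecules at ωB97M-V/def2-TZVP//B3LYP-D3(BJ)/def2-SVP in the gas phase by 1.3 kcal/mol, from 25.0 kcal/mol to 23.7 kcal/mol.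

Then we turn to the two saddle points, and for those you need one definition: bond orders are Wiberg bond orders in the IAO basis, at B3LYP-D3(BJ)/def2-SVP. Look at C3-C4, then at O7-C8, and ask how long each one is, how far each has come, and how evenly the two share the change. Here is the answer for the pair: the two members are about the same in the O7-C8 distance, the C3-C4 distance, the mean share of their change in bond order that the two forming bonds have made and the synchronicity, all at the transition state. As for the place along the path, the transition state is early in both members.

Now follow each step down to its ring. The propyl member comes to a reaction energy of -59.0 kcal/mol in electronic energy between the separate, relaxed molecules of the two sides at ωB97M-V/def2-TZVP//B3LYP-D3(BJ)/def2-SVP in the gas phase for the propyl member. The 1,3-dioxolan-2-yl member comes to a reaction energy of -58.0 kcal/mol in electronic energy between the separate, relaxed molecules of the two sides at ωB97M-V/def2-TZVP//B3LYP-D3(BJ)/def2-SVP in the gas phase for the 1,3-dioxolan-2-yl member.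

To close, set the opening pair of barriers beside this pair: the barrier in electronic energy above the separated molecules at B3LYP-D3(BJ)/def2-SVP in the gas phase for the propyl member, 18.2 kcal/mol, is higher than that for the 1,3-dioxolan-2-yl member, 16.1 kcal/mol.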